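Look at the reaction as drawn: `[CH2:4]=[S+:9][O-:3].CC(=O)c1ccc([C:7]#[CH:1])cc1>>CC(=O)c1ccc([C:7]2=[CH:1][O:3][S:9][CH2:4]2)cc1`. What sits on the reacting atoms? On the left, C4 is a bare methylene end, doubly bonded to S9, and S9 carries O3. S9 bears a formal positive charge and O3 a formal negative one. On the alkyne, C7 bears the aryl ring, with an acetyl group para to the triple bond, and C1 bears one hydrogen. Now read the right side. You can see that C4-C7 and O3-C1 are new bonds. The ring of the product has five members: C7, C1, O3, S9 and C4.

As drawn, from left to right, this step is a 1,3-dipolar cycloaddition of a sulfine (a thiocarbonyl oxide) to an alkyne.

What barrier would you estimate from these structures alone? The forecaster judged that sulfines were moderately reactive dipoles. It expected the acetyl group to make the addition somewhat easier than with a plain alkyne. The forecaster thought the lone hydrogen on C1 would keep hindrance small. And the energy of the whole step? The forecaster reasoned that turning an alkyne pi bond and a weak carbon-sulfur pi bond into two sigma bonds should run downhill. It thought the weak sulfur-oxygen and carbon-sulfur single bonds of the product would pay back part of that gain.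

Now to the calculation. What follows is electronic energy at ωB97M-V/def2-TZVP on geometries from B3LYP-D3(BJ)/def2-SVP in the gas phase wherever nothing else is named, with each barrier counted from the separated molecules. The climb to the saddle point comes out as a barrier in electronic energy above the separated molecules at ωB97M-V/def2-TZVP//B3LYP-D3(BJ)/def2-SVP in the gas phase that comes to 23.4 kcal/mol. The blind forecast of 17.0 kcal/mol for the barrier in electronic energy above the separated molecules at ωB97M-V/def2-TZVP//B3LYP-D3(BJ)/def2-SVP in the gas phase was 6.4 kcal/mol too low.

From where do you count, though? The two partners can also sit together, and from that starting point the calculation has a barrier in electronic energy above the complex of the two partners at ωB97M-V/def2-TZVP//B3LYP-D3(BJ)/def2-SVP in the gas phase that comes to 27.4 kcal/mol. How far apart do the two zeros lie? Counted from the complex of the two partners the barrier in electronic energy at B3LYP-D3(BJ)/def2-SVP in the gas phase is 7.1 kcal/mol higher than counted from the separated molecules. Keep basis-set superposition in mind: with a double-zeta basis, partners that sit close use each other's basis functions, so the complex and the saddle point both come out a few kcal/mol too low relative to the separated molecules.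

Now keep the geometries and change the level. With the saddle point and the minima on both sides kept as optimised at B3LYP-D3(BJ)/def2-SVP, the barrier in electronic energy above the separated molecules in the gas phase comes to 12.9 kcal/mol at B3LYP-D3(BJ)/def2-SVP, 20.5 kcal/mol at B3LYP-D3(BJ)/def2-TZVP, 23.4 kcal/mol at M06-2X/def2-TZVP, 12.1 kcal/mol at PBE0-D3(BJ)/def2-SVP and 23.4 kcal/mol at ωB97M-V/def2-TZVP. Taken one at a time, set against B3LYP-D3(BJ)/def2-SVP, B3LYP-D3(BJ)/def2-TZVP//B3LYP-D3(BJ)/def2-SVP raises the barrier, counted from the separated molecules, by 7.5 kcal/mol, both in electronic energy in the gas phase. In the same comparison, set against B3LYP-D3(BJ)/def2-SVP, M06-2X/def2-TZVP//B3LYP-D3(BJ)/def2-SVP raises the barrier, counted from the separated molecules, by 10.5 kcal/mol, both in electronic energy in the gas phase. The third comparison is this: set against B3LYP-D3(BJ)/def2-SVP, PBE0-D3(BJ)/def2-SVP//B3LYP-D3(BJ)/def2-SVP moves the barrier, counted from the separated molecules, by 0.9 kcal/mol, which counts as about the same, both in electronic energy in the gas phase.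

What about a continuum around the molecules? Going from the gas phase to a conductor-like polarizable continuum model of toluene at B3LYP-D3(BJ)/def2-SVP, in electronic energy, raises the barrier, counted from the separated molecules, by 1.5 kcal/mol, and going from the gas phase to the SMD (solvation model based on density) continuum model of toluene at B3LYP-D3(BJ)/def2-SVP, in electronic energy, moves the barrier, counted from the separated molecules, by 0.7 kcal/mol, which counts as about the same. Next, going from the gas phase to a conductor-like polarizable continuum model of acetonitrile at B3LYP-D3(BJ)/def2-SVP, in electronic energy, raises the barrier, counted from the separated molecules, by 2.8 kcal/mol, and going from the gas phase to the SMD (solvation model based on density) continuum model of acetonitrile at B3LYP-D3(BJ)/def2-SVP, in electronic energy, raises the barrier, counted from the separated molecules, by 1.6 kcal/mol.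

Where does the step lead? The path closes with a reaction energy of -47.8 kcal/mol in electronic energy between the minima at the two ends of the path at ωB97M-V/def2-TZVP//B3LYP-D3(BJ)/def2-SVP in the gas phase. The geometry's own level gives a reaction energy of -59.0 kcal/mol in electronic energy between the minima at the two ends of the path at B3LYP-D3(BJ)/def2-SVP in the gas phase. Then comes a reaction energy of -51.8 kcal/mol in electronic energy between the separate, relaxed molecules of the two sides at ωB97M-V/def2-TZVP//B3LYP-D3(BJ)/def2-SVP in the gas phase. The blind forecast of -47.0 kcal/mol for the reaction energy in electronic energy between the separate, relaxed molecules of the two sides at ωB97M-V/def2-TZVP//B3LYP-D3(BJ)/def2-SVP in the gas phase was 4.8 kcal/mol too high.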